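I start from the drawn step: `CCC/[CH:7]=[CH:9]/[CH:5]=[CH:6]/COC[CH:1]=[CH2:3]>>CCC[C@@H:7]1[CH2:3][C@H:1]2COC[C@@H:6]2[CH:5]=[CH:9]1`. I read the groups on the reacting atoms. C7 carries the propyl group. C6 carries a methylene, then comes the oxygen, then a second methylene, and that one stands on C1. C3 is a bare methylene end. C5 and C9 carry hydrogen alone. The chain with the oxygen links C6 to C1.

Now the bonds. C6-C1 forms. C7-C3 forms. C6-C5 drops to a single bond. C9-C7 drops to a single bond. C1-C3 drops to a single bond. C5-C9 rises to a double bond. The product has a six-membered carbon ring fused to a five-membered ring that holds the oxygen.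

The step drawn here, read from left to right, is an intramolecular Diels-Alder reaction.

The saddle point and the minima on both sides were optimised at B3LYP-D3(BJ)/def2-SVP. The ring fusion at the saddle point is trans. Every other level is a single point on these structures. How high is the barrier? What is the reaction energy? How far do both numbers differ from level to level?

Unless the sentence names something else, read every energy as electronic energy at B3LYP-D3(BJ)/def2-SVP in the gas phase and every barrier as measured from the reactant at its lowest located minimum. The calculation puts the step at a 23.2 kcal/mol barrier above the reactant at its lowest located minimum, in electronic energy at B3LYP-D3(BJ)/def2-SVP in the gas phase. The product comes with a reaction energy of -29.8 kcal/mol between the reactant and the product, each at its lowest located minimum, in electronic energy at B3LYP-D3(BJ)/def2-SVP in the gas phase.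

I change the basis set and keep the functional. This single point gives a 25.6 kcal/mol barrier above the reactant at its lowest located minimum, in electronic energy at B3LYP-D3(BJ)/def2-TZVP//B3LYP-D3(BJ)/def2-SVP in the gas phase. For the product I get a reaction energy of -23.8 kcal/mol between the reactant and the product, each at its lowest located minimum, in electronic energy at B3LYP-D3(BJ)/def2-TZVP//B3LYP-D3(BJ)/def2-SVP in the gas phase. In electronic energy in the gas phase, the change from B3LYP-D3(BJ)/def2-SVP to B3LYP-D3(BJ)/def2-TZVP//B3LYP-D3(BJ)/def2-SVP raises the barrier, counted from the reactant at its lowest located minimum, by 2.4 kcal/mol.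

Now a second functional, with the basis set of the geometry. The step stands at a 20.7 kcal/mol barrier above the reactant at its lowest located minimum, in electronic energy at PBE0-D3(BJ)/def2-SVP//B3LYP-D3(BJ)/def2-SVP in the gas phase. The product comes with a reaction energy of -40.5 kcal/mol between the reactant and the product, each at its lowest located minimum, in electronic energy at PBE0-D3(BJ)/def2-SVP//B3LYP-D3(BJ)/def2-SVP in the gas phase. In electronic energy in the gas phase, the change from B3LYP-D3(BJ)/def2-SVP to PBE0-D3(BJ)/def2-SVP//B3LYP-D3(BJ)/def2-SVP lowers the barrier, counted from the reactant at its lowest located minimum, by 2.5 kcal/mol.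

A third functional comes next, with a new basis set. I read a 26.5 kcal/mol barrier above the reactant at its lowest located minimum, in electronic energy at M06-2X/6-311+G(d,p)//B3LYP-D3(BJ)/def2-SVP in the gas phase. The product has a reaction energy of -31.6 kcal/mol between the reactant and the product, each at its lowest located minimum, in electronic energy at M06-2X/6-311+G(d,p)//B3LYP-D3(BJ)/def2-SVP in the gas phase. In electronic energy in the gas phase, the change from B3LYP-D3(BJ)/def2-SVP to M06-2X/6-311+G(d,p)//B3LYP-D3(BJ)/def2-SVP raises the barrier, counted from the reactant at its lowest located minimum, by 3.3 kcal/mol.

I keep that basis set and take a fourth functional. The saddle point lies at a 28.3 kcal/mol barrier above the reactant at its lowest located minimum, in electronic energy at ωB97X-D/6-311+G(d,p)//B3LYP-D3(BJ)/def2-SVP in the gas phase. For the product I note a reaction energy of -33.8 kcal/mol between the reactant and the product, each at its lowest located minimum, in electronic energy at ωB97X-D/6-311+G(d,p)//B3LYP-D3(BJ)/def2-SVP in the gas phase. In electronic energy in the gas phase, the change from B3LYP-D3(BJ)/def2-SVP to ωB97X-D/6-311+G(d,p)//B3LYP-D3(BJ)/def2-SVP raises the barrier, counted from the reactant at its lowest located minimum, by 5.1 kcal/mol.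

One level remains. It keeps the fourth functional and changes the basis set. The calculation has a 28.8 kcal/mol barrier above the reactant at its lowest located minimum, in electronic energy at ωB97X-D/def2-TZVP//B3LYP-D3(BJ)/def2-SVP in the gas phase. The product comes with a reaction energy of -32.9 kcal/mol between the reactant and the product, each at its lowest located minimum, in electronic energy at ωB97X-D/def2-TZVP//B3LYP-D3(BJ)/def2-SVP in the gas phase. In electronic energy in the gas phase, the change from B3LYP-D3(BJ)/def2-SVP to ωB97X-D/def2-TZVP//B3LYP-D3(BJ)/def2-SVP raises the barrier, counted from the reactant at its lowest located minimum, by 5.6 kcal/mol.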